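Let us read the bonds that change straight off the drawing: `[CH3:8][C:4]#[N:1].C[CH2:7][CH2:9][OH:6]>>[O:6]=[CH2:9].C[CH3:7].[NH:1]=[C:4]=[CH2:8]`. We have acetonitrile and the straight-chain primary alcohol propanol on the left; formaldehyde, ethane and a ketenimine on the right. C7-H8 forms and H6-N1 forms; C8-H8 breaks, O6-H6 breaks and C9-C7 breaks. For these molecules each end of the path is one complex in which the molecules lie side by side.

In the order reactant end of the path, transition state, product end, the bonds that change have these Wiberg orders (IAO basis, at B3LYP-D3(BJ)/def2-SVP): C7-H8 0.00, 0.57, 0.96; H6-N1 0.07, 0.25, 0.83; C8-H8 0.93, 0.29, 0.00; O6-H6 0.81, 0.59, 0.05; C9-C7 1.00, 0.32, 0.00; C8-C4 1.08, 1.34, 1.79; C4-N1 2.87, 2.51, 2.13; C9-O6 1.00, 1.44, 1.97.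

C8-H8 is a bond of the methyl group next to the cyano carbon, and H6-N1 joins the hydroxyl hydrogen to the nitrile nitrogen. In the calculation, among the bonds that form or break the one furthest along at the transition state is C8-H8, which breaks, at 69% of its change in bond order; the one least far along is H6-N1, which forms, at 23%.

In e, and once more in the order reactant end of the path, transition state, product end, the named atoms bear these IAO charges, at B3LYP-D3(BJ)/def2-SVP: H8 0.18, 0.19, 0.13; C8 -0.42, -0.55, -0.48; C4 0.17, 0.17, 0.21; N1 -0.24, -0.38, -0.38; H6 0.33, 0.33, 0.28; O6 -0.55, -0.36, -0.34; C9 -0.01, 0.11, 0.16; C7 -0.24, -0.39, -0.38.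

C7 is the middle methylene carbon of the propyl chain, with the terminal methyl group on one side and the oxygen-bearing carbon C9 on the other; N1 is the terminal nitrogen of the cyano group. As computed, among the named atoms C7 and N1 have become more negative on the way to the transition state, by 0.15 e and 0.14 e, more than any other. O6 is the alcohol oxygen, bonded in the drawing to C9 and to the hydrogen H6, and at this atom the largest shift toward positive charge among the named atoms on the way to the transition state is O6's: 0.19 e. By the transition state the larger part of the shift in charge on the named atoms has taken place. Added up over the changing bonds that end at one atom, the Wiberg orders at the reactant end of the path, at the transition state and at the product end come to: C7 (C7-H8 and C9-C7): 1.00, 0.89, 0.96, at the transition state neither lowest nor highest by as much as 0.10; N1 (H6-N1 and C4-N1): 2.94, 2.76, 2.96, lowest at the transition state; O6 (O6-H6 and C9-O6): 1.81, 2.03, 2.02, at the transition state neither lowest nor highest by as much as 0.10.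

The reacting atoms of the nitrile and the alcohol close a ring of eight atoms at the transition state, and for that ring we get a barrier in electronic energy above the separated molecules at ωB97M-V/def2-TZVP//B3LYP-D3(BJ)/def2-SVP in the gas phase that comes to 90.8 kcal/mol.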